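`Br[c:1]1o[cH:8][cH:3][cH:2]1.C/[CH:5]=[CH:4]\C#N>>C[C@H:5]1[C@@H:8]2O[C@@:1](Br)([CH:2]=[CH:3]2)[C@H:4]1C#N`

`CO[c:1]1o[cH:8][cH:3][cH:2]1.C/[CH:5]=[CH:4]\C#N>>CO[C@@:1]12O[C@@H:8]([CH:3]=[CH:2]1)[C@@H:5](C)[C@H:4]2C#N`

Read from left to right, both reactions drawn here are of one class: each is a Diels-Alder reaction.

In the bromo member and the methoxy member alike, the alkene partner is the same nitrile: a double bond C4-C5 with a cyano group on C4 and a methyl group on C5, the two groups cis. The other partner in both is a furan, a five-membered ring of four carbons and one oxygen, with double bonds C1-C2 and C3-C8 and the oxygen linking C1 to C8. Two new bonds form: C1-C4 and C8-C5. Nothing breaks outright. In the furan ring, C1-C2 and C3-C8 each drop to a single bond and C2-C3 rises to a double bond, while C4-C5 drops to a single bond. The one change between the two reactions is the group on C1: a bromine atom in the bromo member, a methoxy group joined through its oxygen in the methoxy member. That group sits directly on an atom that gains a bond. Each product is a six-membered carbon ring, C1, C2, C3, C8, C5, C4, with the old ring oxygen as a bridge between C1 and C8. The bromine or the methoxy group stays on C1, and the cyano and methyl groups stay on C4 and C5.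

All barriers here are electronic energies in the gas phase; the energies at both levels rest on the geometries optimised at B3LYP-D3(BJ)/def2-SVP; the zero of both barriers is the separated molecules; two barriers that lie 1.0 kcal/mol or less apart count as too close to call.

At M06-2X/def2-TZVP the calculation gives 21.0 kcal/mol for the bromo member and 17.7 kcal/mol for the methoxy member: the two lie 3.3 kcal/mol apart, and the methoxy member has the lower barrier.

The bromo member comes to a barrier of 20.5 kcal/mol at ωB97M-V/def2-TZVP, the methoxy member to one of 17.4 kcal/mol: the methoxy member has the lower one, by 3.1 kcal/mol.

Going from M06-2X/def2-TZVP to ωB97M-V/def2-TZVP, the barrier of the bromo member moves by -0.5 kcal/mol, that of the methoxy member by -0.3 kcal/mol; the methoxy member's barrier less the bromo member's makes a gap of -3.3 kcal/mol before the change and of -3.1 kcal/mol after, a move of 0.2 kcal/mol.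

Taking the counted pairs of the class together, 3,577 pairs of 3,821 reactions, a gap moves by 0.2 kcal/mol in the median where a barrier moves by 0.8 kcal/mol (sizes alone), and by 0.3 kcal/mol or less in eight pairs of ten; of the 1,957 pairs whose gap is called at M06-2X/def2-TZVP, the order is kept at ωB97M-V/def2-TZVP by 1,832, turned round by none and too close to call for 125; this pair is among those counted.

Should a further pair of this class come up, the gap at M06-2X/def2-TZVP carries over to ωB97M-V/def2-TZVP as it is, within 0.3 kcal/mol in eight cases of ten; the barriers themselves move at least twice as far: 0.8 kcal/mol in the median against 0.2 kcal/mol; what is counted is how the change of level carries through a pair, not the error of either level.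

Worked on this pair: a move of 0.2 kcal/mol, within the 0.3 kcal/mol that eight of ten keep; the methoxy member has the lower barrier at M06-2X/def2-TZVP and at ωB97M-V/def2-TZVP alike: the order holds.

How often such an estimate holds was counted on some computed cases of the class; for further cases it may hold less often.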